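`C[C:3](C)=[S+:4][O-:8].COC(=O)[C:9](OC(C)=O)=[CH2:6]>>COC(=O)[C@:9]1(OC(C)=O)[C:3](C)(C)[S:4][O:8][CH2:6]1`

`C[C:3](C)=[S+:4][O-:8].CC[C:9](C(=O)OC)=[CH2:6]>>CC[C@@:9]1(C(=O)OC)[C:3](C)(C)[S:4][O:8][CH2:6]1`

Each of the two reactions drawn here, read from left to right, is a 1,3-dipolar cycloaddition of a sulfine (a thiocarbonyl oxide) to an alkene.

The sulfine is the same molecule in the acetoxy member and in the ethyl member: C3 carries two methyl groups and a double bond to S4, and S4, with a formal plus charge, carries O8, with a formal minus charge. Both alkenes also share their basic frame. C6 is a bare methylene end, double-bonded to C9, and C9 carries a methyl ester group.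

Two bonds form in each reaction, C3-C9 and O8-C6, so the carbon end of the sulfine joins the substituted alkene carbon, and its oxygen end joins the methylene end. No bond breaks outright. C3-S4 drops to a single bond, and C9-C6 drops to a single bond.

The one group that changes is the second substituent on C9. The acetoxy member has an acetoxy group there, attached through an oxygen atom; the ethyl member has an ethyl group, attached through carbon. This group therefore sits directly on a reacting atom, one that gains a bond.

Each product is a neutral ring of five atoms, running C3, S4, O8, C6, C9, with sulfur and oxygen as neighbours. C3 keeps its two methyl groups. C9 now carries four single bonds: to C3, to C6, to the ester group and to the acetoxy or ethyl group. Each product is drawn with a defined configuration at C9.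

No structure is optimised anew for either level: the geometries are those of B3LYP-D3(BJ)/def2-SVP; for either member a barrier is the height above the separated molecules; the numbers compared are electronic energies in the gas phase; two barriers that lie 1.0 kcal/mol or less apart count as too close to call.

At B3LYP/def2-SVP, the acetoxy member has a barrier of 19.3 kcal/mol and the ethyl member one of 21.0 kcal/mol; the gap is 1.7 kcal/mol, and the lower barrier is the acetoxy member's.

The acetoxy member comes to a barrier of 7.5 kcal/mol at B3LYP-D3(BJ)/def2-SVP, the ethyl member to one of 8.3 kcal/mol: the two lie 0.8 kcal/mol apart, too close to call.

The barriers move by -11.8 kcal/mol for the acetoxy member and by -12.7 kcal/mol for the ethyl member between B3LYP/def2-SVP and B3LYP-D3(BJ)/def2-SVP; the gap, the ethyl member's barrier less the acetoxy member's, goes from +1.7 kcal/mol to +0.8 kcal/mol: a move of 0.9 kcal/mol.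

Taking the counted pairs of the class together, 436 pairs of 356 reactions, a single barrier moves by a median of 10.2 kcal/mol, the gap of a pair by a median of 0.6 kcal/mol, signs left aside; eight of ten gaps stay within 1.1 kcal/mol; where the gap is called at B3LYP/def2-SVP, in 280 pairs, the order holds at B3LYP-D3(BJ)/def2-SVP in 250, turns in none and is too close to call in 30; the count takes in this pair too.

For a further pair of this class, the estimate of the gap at B3LYP-D3(BJ)/def2-SVP is the gap at B3LYP/def2-SVP, to within 1.1 kcal/mol in eight cases of ten; the barriers themselves move at least twice as far: 10.2 kcal/mol in the median against 0.6 kcal/mol; these numbers are on the change of level alone, not on how true either level is.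

The gap of this pair moves by 0.9 kcal/mol, which lies within the 1.1 kcal/mol that covers eight cases of ten; the acetoxy member has the lower barrier at B3LYP/def2-SVP; at B3LYP-D3(BJ)/def2-SVP the two are too close to call.

How often such an estimate holds was counted on some computed cases of the class; for further cases it may hold less often.

A basis as small as def2-SVP describes oxidised sulfur poorly. On the same geometries the more reliable ωB97M-V/def2-TZVP gives barriers of 19.3 kcal/mol for the acetoxy member and 20.3 kcal/mol for the ethyl member.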